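`C=[C:4]([C:5](=C)C)[NH:7]CN`

Let us start with the bonds. N7-C5 forms and C4-C5 breaks, and that is the whole list. Look at the reactant, `C=[C:4]([C:5](=C)C)[NH:7]CN`. C4 is an alkene carbon that carries two substituents: the isopropenyl carbon C5 and the amine nitrogen N7, which in turn holds a hydrogen and an aminomethyl group. What does the step do with this? The isopropenyl group leaves C4 and lands on the neighbouring nitrogen. The product is `C=[C-:4][N@@H+:7](CN)[C:5](=C)C`. Read its formal charges as drawn: N7 now has four substituents and a positive charge, and C4 keeps only its methylene partner and N7, with a negative charge.

Which atoms take part at the saddle point? Just C4, C5 and N7, and there the reacting atoms form a ring of three atoms. C5 is the migrating atom, while C4 and N7 stay bonded to each other throughout.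

Now you need energies, and with them a convention: energies are given in electronic energy at B3LYP-D3(BJ)/def2-SVP in the gas phase, unless something else is named, and a barrier is counted from the minimum at the reactant end of the path. The saddle point and the minima on either side of it were optimised at B3LYP-D3(BJ)/def2-SVP, and every other level named below is a single point on those structures.

How high is the climb from a neutral amine to a charge-separated product? The calculation gives a barrier of 93.5 kcal/mol in electronic energy above the minimum at the reactant end of the path at B3LYP-D3(BJ)/def2-SVP in the gas phase. And where does the path end? It ends with a reaction energy of 68.0 kcal/mol in electronic energy between the minima at the two ends of the path at B3LYP-D3(BJ)/def2-SVP in the gas phase.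

Here are the open questions. How much does the barrier move when the level changes? Does the reaction energy move too?

Take the same functional with the dispersion term switched off. The calculation then gives a barrier of 94.4 kcal/mol in electronic energy above the minimum at the reactant end of the path at B3LYP/def2-SVP//B3LYP-D3(BJ)/def2-SVP in the gas phase, and for the ends of the path a reaction energy of 69.3 kcal/mol in electronic energy between the minima at the two ends of the path at B3LYP/def2-SVP//B3LYP-D3(BJ)/def2-SVP in the gas phase. For the term itself, at B3LYP-D3(BJ)/def2-SVP, in electronic energy, the D3(BJ) dispersion term moves the barrier, counted from the minimum at the reactant end of the path, by 0.9 kcal/mol, which counts as about the same.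

Next, change both functional and basis set. The calculation gives a barrier of 93.1 kcal/mol in electronic energy above the minimum at the reactant end of the path at M06-2X/def2-TZVP//B3LYP-D3(BJ)/def2-SVP in the gas phase. Against the level of the geometry, going from B3LYP-D3(BJ)/def2-SVP to M06-2X/def2-TZVP//B3LYP-D3(BJ)/def2-SVP, in electronic energy in the gas phase, moves the barrier, counted from the minimum at the reactant end of the path, by 0.4 kcal/mol, which counts as about the same. For the two minima it gives a reaction energy of 65.3 kcal/mol in electronic energy between the minima at the two ends of the path at M06-2X/def2-TZVP//B3LYP-D3(BJ)/def2-SVP in the gas phase.

One functional remains, with that same basis set. What does it make of the product? The calculation gives a reaction energy of 64.9 kcal/mol in electronic energy between the minima at the two ends of the path at ωB97M-V/def2-TZVP//B3LYP-D3(BJ)/def2-SVP in the gas phase. For the saddle point it gives a barrier of 94.8 kcal/mol in electronic energy above the minimum at the reactant end of the path at ωB97M-V/def2-TZVP//B3LYP-D3(BJ)/def2-SVP in the gas phase. As for the shift, going from B3LYP-D3(BJ)/def2-SVP to ωB97M-V/def2-TZVP//B3LYP-D3(BJ)/def2-SVP, in electronic energy in the gas phase, raises the barrier, counted from the minimum at the reactant end of the path, by 1.3 kcal/mol.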